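Bonds to keep track of in `C/[N+:8]([O-:9])=[CH:2]/c1cccs1.N#C[C:4](C#N)=[CH2:5]>>C[N:8]1[O:9][CH2:5][C:4](C#N)(C#N)[C@@H:2]1c1cccs1`: C2-C4 forms and O9-C5 forms, C2-N8 drops to a single bond, and C4-C5 drops to a single bond. As drawn, no bond breaks outright.

Now the atoms on the left. N8 has a formal positive charge and carries a methyl group, O9 has a formal negative charge, and C2 carries the thiophene ring. C4 holds both cyano groups, and C5 is a methylene end. So C2 has to find C4, and O9 has to find C5. N8, O9, C5, C4 and C2 then close a five-membered ring, with N8-O9 still in place. The step drawn here, read from left to right, is a 1,3-dipolar cycloaddition of a nitrone to an alkene.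

The saddle point and the minima on both sides were optimised at B3LYP-D3(BJ)/def2-SVP, and every other level is a single point on those structures. Open questions: how high is the barrier at each level, where does the reaction energy land, and how far is each barrier from the value at the level of the geometry?

Unless something else is named, an energy here is an electronic energy at B3LYP-D3(BJ)/def2-SVP in the gas phase and a barrier is counted from the complex of the two partners. The reference value for this step is a barrier of 11.3 kcal/mol in electronic energy above the complex of the two partners at B3LYP-D3(BJ)/def2-SVP in the gas phase. The first single point gives a barrier of 10.7 kcal/mol in electronic energy above the complex of the two partners at M06-2X/def2-TZVP//B3LYP-D3(BJ)/def2-SVP in the gas phase. Next on the list stands a barrier of 9.4 kcal/mol in electronic energy above the complex of the two partners at PBE0-D3(BJ)/def2-TZVP//B3LYP-D3(BJ)/def2-SVP in the gas phase. The remaining functional comes with two basis sets, and the calculation has a barrier of 12.5 kcal/mol in electronic energy above the complex of the two partners at ωB97X-D/6-311+G(d,p)//B3LYP-D3(BJ)/def2-SVP in the gas phase with one of them. With the other it has a barrier of 10.2 kcal/mol in electronic energy above the complex of the two partners at ωB97X-D/def2-SVP//B3LYP-D3(BJ)/def2-SVP in the gas phase.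

Now the two ends of the path. The reference value here is a 0.3 kcal/mol reaction energy in electronic energy between the minima at the two ends of the path at B3LYP-D3(BJ)/def2-SVP in the gas phase. The first single point gives a -8.4 kcal/mol reaction energy in electronic energy between the minima at the two ends of the path at M06-2X/def2-TZVP//B3LYP-D3(BJ)/def2-SVP in the gas phase, and next comes a -6.4 kcal/mol reaction energy in electronic energy between the minima at the two ends of the path at PBE0-D3(BJ)/def2-TZVP//B3LYP-D3(BJ)/def2-SVP in the gas phase. The pair with two basis sets has a -7.1 kcal/mol reaction energy in electronic energy between the minima at the two ends of the path at ωB97X-D/6-311+G(d,p)//B3LYP-D3(BJ)/def2-SVP in the gas phase and a -9.8 kcal/mol reaction energy in electronic energy between the minima at the two ends of the path at ωB97X-D/def2-SVP//B3LYP-D3(BJ)/def2-SVP in the gas phase.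

Back to the barriers, each level against the level of the geometry, in the same order. Set against B3LYP-D3(BJ)/def2-SVP, M06-2X/def2-TZVP//B3LYP-D3(BJ)/def2-SVP moves the barrier, counted from the complex of the two partners, by 0.6 kcal/mol: the two values count as about the same; both barriers are in electronic energy in the gas phase. For the next level, set against B3LYP-D3(BJ)/def2-SVP, PBE0-D3(BJ)/def2-TZVP//B3LYP-D3(BJ)/def2-SVP lowers the barrier, counted from the complex of the two partners, by 1.9 kcal/mol; both barriers are in electronic energy in the gas phase. Then the pair, one basis set at a time: set against B3LYP-D3(BJ)/def2-SVP, ωB97X-D/6-311+G(d,p)//B3LYP-D3(BJ)/def2-SVP raises the barrier, counted from the complex of the two partners, by 1.2 kcal/mol; both barriers are in electronic energy in the gas phase. And for the remaining entry, set against B3LYP-D3(BJ)/def2-SVP, ωB97X-D/def2-SVP//B3LYP-D3(BJ)/def2-SVP lowers the barrier, counted from the complex of the two partners, by 1.1 kcal/mol; both barriers are in electronic energy in the gas phase.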